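`C[N+:3](C)([CH2:5][CH3:4])[CH-:9][c:1]1ncco1`

The bonds at stake are H4-C9, H4-C4 and C5-N3, in the step `C[N+:3](C)([CH2:5][CH3:4])[CH-:9][c:1]1ncco1>>[CH2:4]=[CH2:5].C[N:3](C)[CH2:9][c:1]1ncco1`.

The step drawn here, read from left to right, is an alpha',beta elimination of a free ammonium ylide over five centres, the ylide carbon taking the beta hydrogen, giving an alkene and a tertiary amine.

What stands on the left? One molecule, `[CH3:4][CH2:5][N+:3](C)(C)[CH-:9][c:1]1ncco1`, neutral overall and carrying two formal charges: plus on N3, minus on C9. Besides C9, N3 bears two methyl groups and an ethyl group. The ethyl group is attached through C5, its methylene end, and C4 is its methyl end, with H4 as one of three hydrogens. C9 bears one hydrogen and the oxazole ring, joined at C1, the ring carbon between the ring oxygen and the ring nitrogen.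

What stands on the right? Two molecules. Ethene, `[CH2:4]=[CH2:5]`, is made of C4 and C5 with their hydrogens. The other is the tertiary amine `C[N:3](C)[CH2:9][c:1]1ncco1`, which holds N3, C9 and the oxazole ring.

Which bonds differ between the two sides? One bond is new: H4-C9, which makes C9 a methylene carbon with two hydrogens. Two bonds are gone: H4-C4 breaks, and C5-N3 breaks, which parts the two carbons from the nitrogen. C4-C5 rises to a double bond.

What becomes of the formal charges? On the product side N3 is a neutral amine nitrogen and C9 a neutral carbon.

The geometries, the harmonic frequencies and the energies all come from one level, B3LYP-D3(BJ)/def2-SVP in the gas phase; in this class one molecule becomes two; both reaction energies are taken between the separate, relaxed molecules of the two sides, the reactant side's energy being taken off the product side's; each species counts as an ideal gas at 1 atm, 298.15 K. In electronic energy the reaction energy is -13.0 kcal/mol, in free energy -28.7 kcal/mol: this step's correction comes to -15.7 kcal/mol. -13.1 kcal/mol is the entropy term by itself: splitting one molecule into two trades vibration for translation and rotation; beside the entropy term stands -2.6 kcal/mol of zero-point energy and thermal enthalpy. Over all 8,144 computed steps in which one molecule becomes two, whatever their class, none larger than 24 non-hydrogen atoms, around a median of -15.1 kcal/mol, four in five of the corrections lie from -17.1 kcal/mol to -13.3 kcal/mol; for a similar step of a class not counted here: take 15.1 kcal/mol off its electronic reaction energy; margin 2.0 kcal/mol. The margin is too narrow for some kinds of splitting, though, which take off about 18 kcal/mol. For the 34 steps counted in this class alone the correction has a median of -14.8 kcal/mol and spans -15.4 kcal/mol to -14.6 kcal/mol in four cases of five; this step lies under that range. For a further step of the class: take 14.8 kcal/mol off its electronic reaction energy to obtain the one in free energy; margin 0.6 kcal/mol (how far that range reaches from its median); the margins told here describe the correction's spread, not the reaction energy's accuracy. Here the rule by the count of molecules yields -28.1 kcal/mol and the calculation -28.7 kcal/mol: a gap of 0.6 kcal/mol, inside that rule's margin of 2.0 kcal/mol. By the class's median, -13.0 kcal/mol less 14.8 kcal/mol, the estimate for this step is -27.8 kcal/mol: a gap of 0.9 kcal/mol to the computed -28.7 kcal/mol, outside the class's margin of 0.6 kcal/mol; of the two the rule by the count of molecules lands nearer.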